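The bonds to be made and broken stand in the labelled reaction `C[C:7]1=[C:8](c2ncco2)[CH2:9][C:1](=[O:5])[CH2:2]1>>C[C:7]([C:8](c1ncco1)=[CH2:9])=[CH2:2].[C-:1]#[O+:5]`. As drawn, from left to right, this step is a cheletropic loss of carbon monoxide from a cyclic ketone to a diene. The reactant `C[C:7]1=[C:8](c2ncco2)[CH2:9][C:1](=[O:5])[CH2:2]1` is a cyclic ketone whose ring has five members and holds one carbon-carbon double bond. Followed by its labels, the ring runs from C7 to C8, on to C9, C1 and C2, and closes back on C7. C1 is the carbonyl carbon and carries O5 as its double-bonded oxygen. C9 and C2 are the two methylene carbons on either side of C1, and each bears two hydrogens. C7 and C8 are the two ends of the ring double bond: C7 is joined to C2, and C8 is joined to C9. C7 bears a methyl group. C8 bears an oxazole ring, attached through the ring carbon that lies between the ring nitrogen and the ring oxygen. Two bonds break, C9-C1 and C2-C1, and each of them is a bond to the carbonyl carbon. No bond forms between atoms that are apart in the reactant. C1 and O5 leave as carbon monoxide, `[C-:1]#[O+:5]`, in which C1-O5 rises to a triple bond, with a formal negative charge on C1 and a formal positive charge on O5. In the chain of four carbons that remains, C9-C8 rises to a double bond, C7-C2 rises to a double bond, and C8-C7 drops to a single bond. The ring is thereby opened to the diene `[CH2:2]=[C:7](C)[C:8](=[CH2:9])c1ncco1`, whose two methylene ends are C9 and C2. No hydrogen moves in the step: C9 and C2 keep their two hydrogens each and carry no other group. The substituents stand next to these two carbons, the oxazole ring on C8 beside C9 and the methyl group on C7 beside C2, and each stays on its carbon. The diene therefore has one substituent on each of its two inner carbons. How far a bond has come means the share that it has made of its change in Wiberg bond order between the path's two ends; energies are electronic, at B3LYP-D3(BJ)/def2-SVP, in the gas phase, counted from the minimum at the reactant end of the path. The step has a barrier of 56.8 kcal/mol and a reaction energy of +32.9 kcal/mol. The saddle point in numbers: C9-C1 2.04 Å (bond order 0.45) and C2-C1 2.24 Å (bond order 0.33). There the two breaking bonds have come 60% of their way on the mean; in its class, 333 steps computed alike, the median is 58% and eight of ten lie between 56% and 60%: this step lies at the upper edge of that span, within a point of its end. Of these steps the half with a reaction energy of +28.4 kcal/mol or under has its saddle points at a median of 57%, the other half at 58%: within a point of each other: in this class the two halves do not part; this step is of the more uphill half. Over 87 classes computed alike the classes' saddle points lie at a median of 27% in the most downhill third of the classes, by their median reaction energies (-107.9 kcal/mol to -31.5 kcal/mol), of 39% in the middle third and of 51% in the third at the uphill end (-9.5 kcal/mol to +39.7 kcal/mol); this step's class, at +28.4 kcal/mol, stands in the last third; for related steps textbooks know this direction, the more downhill the earlier the saddle point, as the Hammond postulate. On a next step of this step's class allow for 2 points to either side of the class's median: eight of ten or more of its steps lie within that. With the geometries unchanged, a better level, ωB97M-V/def2-TZVP, gives this step a reaction energy of +27.4 kcal/mol. At ωB97M-V/def2-TZVP the median reaction energy for this step's class would be about +24 kcal/mol in place of +28.4 kcal/mol.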